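How do I read this step from its structures, and what barrier goes with it?

Start with the groups on the reacting atoms in the drawing: `C[N+:9](=[CH2:7])[N-:4]C(=O)C(F)(F)F.OC[C:5]#[CH:8]>>C[N:9]1[CH2:7][C:5](CO)=[CH:8][N:4]1C(=O)C(F)(F)F`. The step drawn here, read from left to right, is a 1,3-dipolar cycloaddition of an azomethine imine to an alkyne.

In the azomethine imine, N4 carries a formal negative charge and a trifluoroacetyl group, and N9 carries a formal positive charge and a methyl group. These two nitrogens are bonded to each other, and C7 is a methylene end, double-bonded to N9. In the alkyne, C8 bears one hydrogen, and C5 bears a hydroxymethyl group. Two bonds form: C7-C5 joins the methylene carbon to the alkyne carbon with the hydroxymethyl group, and N4-C8 joins the acylated nitrogen to the alkyne carbon with the hydrogen. C7-N9 drops to a single bond, and C5-C8 drops to a double bond. The product has a five-membered ring of N9, C7, C5, C8 and N4, with both nitrogens neutral as drawn.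

As its zero a barrier has the separated molecules; the barriers told here are electronic energies, all at B3LYP-D3(BJ)/def2-SVP; every structure stays as optimised in the gas phase; a solvent model changes the energy alone. For this step a barrier of 4.5 kcal/mol in the gas phase stands beside one of 7.0 kcal/mol in a conductor-like polarizable continuum model of toluene: the change of medium shifts the barrier by +2.5 kcal/mol. Looking at all 187 counted steps of this class, the shifts centre on a median of +1.7 kcal/mol, with eight of ten inside +1.0 kcal/mol to +3.0 kcal/mol; this step is one of the counted; it lies within that span. If a further step of this class is in question, to get the barrier in the conductor-like model of toluene, add 1.7 kcal/mol to the one in the gas phase, plus or minus 1.3 kcal/mol (so far does the span reach from its median); no error of a continuum model is in that margin, only the spread of the shift; more than half of the median shift is margin here (1.3 kcal/mol of 1.7 kcal/mol): the direction carries to a further step, the size much less so. On the present step 4.5 kcal/mol plus 1.7 kcal/mol comes out at 6.2 kcal/mol; in the conductor-like model of toluene the calculation finds 7.0 kcal/mol, a distance of 0.8 kcal/mol, inside the margin; without the 1.7 kcal/mol of the rule the gap is 2.5 kcal/mol.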